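The forecaster could see the drawing, the bonds that change, the level and the medium, and could see none of the calculation's numbers. The drawing is this: `C[B:7](C)[CH2:2][C:6](c1cccc([N+](=O)[O-])c1)=[O:1]>>C[B:7](C)[O:1][C:6](c1cccc([N+](=O)[O-])c1)=[CH2:2]`. As drawn, from left to right, this step is a 1,3-shift of boron from carbon to oxygen in an alpha-boryl ketone.

On the left, B7 carries two methyl groups and sits on the methylene carbon C2. C2 is joined to the carbonyl carbon C6, and C6 carries O1 and a benzene ring with a nitro group. On the right, B7 sits on O1, and C2 is a terminal methylene double-bonded to C6. B7-O1 forms and B7-C2 breaks. As drawn, C6-O1 drops to a single bond and C2-C6 rises to a double bond.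

The forecaster reasoned that boron with only methyl groups on it would be strongly Lewis acidic. The forecaster expected its empty orbital to begin accepting a lone pair of O1 even near the reactant. C2 was thought to be a good point to leave from, because the charge building there should spread into the carbonyl. The forecaster argued that the new boron-oxygen bond would be much stronger than the old boron-carbon bond, so the step should be clearly exothermic. With that driving force and a pre-organised geometry, the shift should come easily, over a low barrier. The forecaster reasoned that so exothermic a step should pass through an early transition state. That would leave B7-C2 only moderately stretched and B7-O1 still long and partly formed.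

Now to the calculation. The transition state appears there as a saddle point with a single imaginary frequency of 376i cm-1. For the climb itself, barriers are counted from the reactant at its lowest located minimum; unless something else is named they are given in electronic energy, in the gas phase, at ωB97X-D/def2-TZVP//B3LYP-D3(BJ)/def2-SVP. Two solvents come first. Going from the gas phase to the SMD (solvation model based on density) continuum model of acetonitrile at B3LYP-D3(BJ)/def2-SVP, in electronic energy, moves the barrier, counted from the reactant at its lowest located minimum, by 0.9 kcal/mol, which counts as about the same. Going from the gas phase to the SMD (solvation model based on density) continuum model of toluene at B3LYP-D3(BJ)/def2-SVP, in electronic energy, moves the barrier, counted from the reactant at its lowest located minimum, by 0.5 kcal/mol, which counts as about the same. Back in the gas phase, the methods can be set side by side. On the geometries optimised at B3LYP-D3(BJ)/def2-SVP, the saddle point's and those of the minima on both sides, the barrier in electronic energy above the reactant at its lowest located minimum in the gas phase comes to 10.8 kcal/mol at B3LYP-D3(BJ)/def2-SVP, 12.3 kcal/mol at B3LYP-D3(BJ)/def2-TZVP, 9.3 kcal/mol at M06-2X/def2-TZVP, 8.3 kcal/mol at PBE0-D3(BJ)/def2-SVP and 12.2 kcal/mol at ωB97X-D/def2-TZVP. The blind forecast of 12.0 kcal/mol for the barrier in electronic energy above the reactant at its lowest located minimum at ωB97X-D/def2-TZVP//B3LYP-D3(BJ)/def2-SVP in the gas phase was 0.2 kcal/mol too low, which counts as a hit. The step as a whole comes with a reaction energy in electronic energy between the separate, relaxed molecules of the two sides at ωB97X-D/def2-TZVP//B3LYP-D3(BJ)/def2-SVP in the gas phase that comes to -13.7 kcal/mol.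

Now the two bonds at boron. The bond being broken begins with B7-C2 measuring 1.60 Å at the reactant end of the path. The saddle point has B7-C2 measuring 1.88 Å at the transition state. The forecast of 1.95 Å for B7-C2 was 0.07 Å too long, which counts as a hit. The bond being made ends up with B7-O1 measuring 1.38 Å at the product end of the path. The saddle point has B7-O1 measuring 1.58 Å at the transition state. The forecast of 1.80 Å for B7-O1 was 0.22 Å too long.

How far along is the whole molecule at that point? Charges are IAO charges and bond orders are Wiberg bond orders in the IAO basis, at B3LYP-D3(BJ)/def2-SVP. The two bonds at boron show B7-O1 with a bond order of 0.70 at the transition state and B7-C2 with a bond order of 0.56. The two bonds of the carbon-carbon-oxygen chain show C2-C6 with a bond order of 1.30 and C6-O1 with a bond order of 1.33. In the motion across the saddle point, B7-C2 makes up 81% of the stretching of the two forming and breaking bonds in the imaginary mode, and B7-O1 makes up 19% of the stretching of the two forming and breaking bonds in the imaginary mode. Along the path the bonds change in one stage. B7-O1 is further along than B7-C2 at the transition state. B7-O1 stands at 58% of its change in bond order at the transition state, and B7-C2 stands at 42% of its change in bond order. On average the two forming and breaking bonds stand at 50% of their change in bond order. On where the saddle point sits, the blind forecast that the transition state would be early does not hold: the saddle point is central.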